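B: What does it take to turn this open chain into a ring, and how far has the new bond come at the top of the climb?

A: Start from the drawing: `COC[N+:1]([CH-:7][CH:2]=[CH2:6])=[CH2:3]>>COC[N:1]1[CH:7]=[CH:2][CH2:6][CH2:3]1`.

A: As drawn, from left to right, this step is a 1,5-electrocyclisation of a C-vinyl azomethine ylide.

B: Which bonds have to change?

A: C3-C6 forms, joining the two ends of the chain. C7-C2 rises to a double bond, while C2-C6 drops to a single bond and N1-C3 drops to a single bond. The product holds a ring of five atoms, with the methoxymethyl group left on nitrogen as a side chain.

B: What sits on the two carbons that have to meet?

A: Only hydrogens: C3 and C6 are both methylene ends. C3 is bonded to N1, which carries the formal plus charge. C6 belongs to the vinyl group on C7, the carbon with the formal minus charge.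

B: Do those formal charges show up on the two methylene carbons, and do the charges there shift on the way to the saddle point?

A: Charges are IAO charges and bond orders are Wiberg bond orders in the IAO basis, at B3LYP-D3(BJ)/def2-SVP. The calculation has C3 with a charge of -0.33 e at the reactant end of the path and C6 with a charge of -0.36 e.

B: And at the saddle point?

A: There the structure shows C3 with a charge of -0.27 e at the transition state and C6 with a charge of -0.34 e.

B: How long is the forming bond at that point, and what does it become?

A: The optimised saddle point has C3-C6 measuring 2.47 Å, set beside C3-C6 measuring 1.55 Å at the product end of the path.

B: How far has that bond come in bond order?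

A: C3-C6 has made 33% of its change in bond order at the transition state, with a bond order of 0.45 for C3-C6.

B: And the three other bonds that shift?

A: They carry a bond order of 1.51 for C7-C2, a bond order of 1.28 for N1-C3 and a bond order of 1.45 for C2-C6.

B: Where does this saddle point lie between the two ends, and does the path break into stages?

A: This is an early transition state, and the path has a single stage.

B: How high is the climb, then?

A: Barriers are counted from the minimum at the reactant end of the path; unless something else is named they are given in free energy (harmonic, 1 atm), in the gas phase, at ωB97X-D/def2-TZVP//B3LYP-D3(BJ)/def2-SVP. Ring closure here costs a barrier of 11.6 kcal/mol in free energy (harmonic, 1 atm) above the minimum at the reactant end of the path at ωB97X-D/def2-TZVP//B3LYP-D3(BJ)/def2-SVP in the gas phase.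

B: Where does the step end?

A: The step comes out with a -41.3 kcal/mol reaction energy in free energy (harmonic, 1 atm) between the minima at the two ends of the path at ωB97X-D/def2-TZVP//B3LYP-D3(BJ)/def2-SVP in the gas phase.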